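The bonds at stake in `C[C:8]#[N+:3][S-:1].C1CC[C:4](=[O:6])C1>>C[C:8]1=[N:3][S:1][C:4]2(CCCC2)[O:6]1` are C8-O6 and S1-C4, which form, along with O6-C4, which drops to a single bond, and C8-N3, drawn triple on the left and double on the right. Read the left side atom by atom. S1 carries the negative formal charge and N3 the positive one, while C8 bears a methyl group. C4 is the carbonyl carbon of a five-membered carbon ring, and O6 is its oxygen. On the right, S1, N3, C8, O6 and C4 make up a new five-membered ring, and C4 belongs to both rings.

As drawn, from left to right, this step is a 1,3-dipolar cycloaddition of a nitrile sulfide to a carbonyl group.

What has to be known before any energy can mean something? The level behind it. The saddle point and the minima on both sides were optimised at B3LYP-D3(BJ)/def2-SVP, and every other level below is a single point on those structures. How high is the barrier? How far does its value depend on the level? What part does the dispersion term play? Barriers are counted from the separated molecules; unless something else is named they are given in electronic energy, in the gas phase, at B3LYP-D3(BJ)/def2-SVP.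

A sceptic asks for the differences before the heights. Start with the dispersion term, the one thing that separates the first two levels. At B3LYP-D3(BJ)/def2-SVP, in electronic energy, the D3(BJ) dispersion term lowers the barrier, counted from the separated molecules, by 7.5 kcal/mol. Now keep that term and exchange the basis set. What happens to the barrier? Set against B3LYP-D3(BJ)/def2-SVP, B3LYP-D3(BJ)/6-31G(d)//B3LYP-D3(BJ)/def2-SVP raises the barrier, counted from the separated molecules, by 1.1 kcal/mol, both in electronic energy in the gas phase. Then return to the original basis set and exchange the functional instead. Does that matter for this saddle point? Set against B3LYP-D3(BJ)/def2-SVP, PBE0-D3(BJ)/def2-SVP//B3LYP-D3(BJ)/def2-SVP moves the barrier, counted from the separated molecules, by 0.9 kcal/mol, which counts as about the same, both in electronic energy in the gas phase.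

Differences alone leave the heights open, so they come next, in the same order. The level of the geometry carries a barrier of 4.4 kcal/mol in electronic energy above the separated molecules at B3LYP-D3(BJ)/def2-SVP in the gas phase. The level stripped of the dispersion term carries a barrier of 11.9 kcal/mol in electronic energy above the separated molecules at B3LYP/def2-SVP//B3LYP-D3(BJ)/def2-SVP in the gas phase. The level with the other basis set carries a barrier of 5.5 kcal/mol in electronic energy above the separated molecules at B3LYP-D3(BJ)/6-31G(d)//B3LYP-D3(BJ)/def2-SVP in the gas phase. The level with the other functional carries a barrier of 3.5 kcal/mol in electronic energy above the separated molecules at PBE0-D3(BJ)/def2-SVP//B3LYP-D3(BJ)/def2-SVP in the gas phase.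

One question remains: what separates the two ends of the step, with the saddle point set aside? The level of the geometry finds a reaction energy in electronic energy between the separate, relaxed molecules of the two sides at B3LYP-D3(BJ)/def2-SVP in the gas phase that comes to -30.0 kcal/mol. Stripped of the dispersion term, the answer is a reaction energy in electronic energy between the separate, relaxed molecules of the two sides at B3LYP/def2-SVP//B3LYP-D3(BJ)/def2-SVP in the gas phase that comes to -22.8 kcal/mol. The other basis set brings a reaction energy in electronic energy between the separate, relaxed molecules of the two sides at B3LYP-D3(BJ)/6-31G(d)//B3LYP-D3(BJ)/def2-SVP in the gas phase that comes to -30.2 kcal/mol. The other functional brings a reaction energy in electronic energy between the separate, relaxed molecules of the two sides at PBE0-D3(BJ)/def2-SVP//B3LYP-D3(BJ)/def2-SVP in the gas phase that comes to -37.6 kcal/mol.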